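The methyl member: `C=C(C)/[CH:3]=[CH:7]\[CH:8]=[CH:9]/[CH3:2]>>C=C(C)[CH2:3]/[CH:7]=[CH:8]\[CH:9]=[CH2:2]`

The methoxycarbonyl member: `C=C(C(=O)OC)/[CH:3]=[CH:7]\[CH:8]=[CH:9]/[CH3:2]>>C=C(C(=O)OC)[CH2:3]/[CH:7]=[CH:8]\[CH:9]=[CH2:2]`

Taken from left to right as drawn, the one reaction is a [1,5]-sigmatropic hydrogen shift and so is the other.

The methyl member and the methoxycarbonyl member share one labelled chain of five carbons, running C3, C7, C8, C9, C2, and one named hydrogen, H2. On the left-hand side of each reaction, double bonds join C3 to C7 and C8 to C9, and C2 is a methyl end with three hydrogens, H2 among them. Another double bond lies outside the named atoms, between a methylene end and the unlabelled carbon bonded to C3. On the right-hand side of each reaction stands an isomer of the left-hand molecule, in which C3 carries two hydrogens, the former H2 among them, and C2 is a methylene end. The new bond H2-C3 forms and H2-C2 is lost. C2-C9 rises to a double bond, and C8-C7 rises to a double bond. C9-C8 drops to a single bond, and C7-C3 drops to a single bond. The one group changed is the substituent on the unlabelled carbon: methyl in the methyl member, methoxycarbonyl in the methoxycarbonyl member. On both sides of each reaction, that group stands on no atom whose bonds change; it stands next to one of them, C3.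

Both reaction energies are defined alike: the difference between the reactant and the product, each at its lowest located minimum, with the left-hand side subtracted; structures are not part of the comparison: reactants and products are those optimised at B3LYP-D3(BJ)/def2-SVP for both levels; a difference of 1.0 kcal/mol or less is too close to call; above that, the lower reaction energy is the more negative or less positive one; the four reaction energies are electronic energies, computed for the gas phase.

For the reaction energy at B3LYP-D3(BJ)/def2-SVP the calculation returns 4.4 kcal/mol for the methyl member and 2.8 kcal/mol for the methoxycarbonyl member: the methoxycarbonyl member is lower in reaction energy by 1.6 kcal/mol.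

At B3LYP-D3(BJ)/def2-TZVP the reaction energy of the methyl member is 3.7 kcal/mol and that of the methoxycarbonyl member 2.8 kcal/mol; the two differ by 0.9 kcal/mol: too close to call.

Subtracting the methyl member's reaction energy from the methoxycarbonyl member's gives the energy of a formal exchange: the methoxycarbonyl member's reaction forwards, the methyl member's backwards.

The step from B3LYP-D3(BJ)/def2-SVP to B3LYP-D3(BJ)/def2-TZVP changes the reaction energy of the methyl member by -0.7 kcal/mol and that of the methoxycarbonyl member by 0.0 kcal/mol; the difference was -1.6 kcal/mol and becomes -0.9 kcal/mol: a change of 0.7 kcal/mol.

The count for this class covers 146 pairs built from 105 reactions: this change of level shifts a reaction energy by 0.4 kcal/mol and the difference within a pair by 0.3 kcal/mol, median sizes; in eight pairs out of ten the difference changes by at most 0.6 kcal/mol; ranking is possible at B3LYP-D3(BJ)/def2-SVP for 81 pairs: at B3LYP-D3(BJ)/def2-TZVP the ranking comes out the same in 66, opposite in none, too close to call in 15; that count includes this pair.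

For one more pair from the class, the difference at B3LYP-D3(BJ)/def2-SVP serves as the estimate at B3LYP-D3(BJ)/def2-TZVP, to within 0.6 kcal/mol eight times out of ten; of the 81 ranked pairs the ranking survives in 66; one reaction energy alone shifts by 0.4 kcal/mol in the median, more than the 0.3 kcal/mol of a difference but short of double; the 0.6 kcal/mol reflects how the differences scatter, not how accurate either level is.

The rule, applied to this pair, misses by 0.7 kcal/mol, outside the 0.6 kcal/mol allowed; the ranking that can be given at B3LYP-D3(BJ)/def2-SVP, with the methoxycarbonyl member lower, is too close to call at B3LYP-D3(BJ)/def2-TZVP.

How often such an estimate holds was counted on some computed cases of the class; for further cases it may hold less often.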